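`C[C:1](=[O:3])[O:6][C@@H:5](c1ccoc1)[CH3:8]`

Notes to self on the acetate eliminations. C5 is the carbon to watch: it carries the acetate oxygen O6, the methyl carbon C8 and the group that changes from member to member. C1 is the acetate carbonyl carbon, O3 is its carbonyl oxygen, and H8 is one of the hydrogens on C8. The 3-furyl member as drawn: `C[C:1](=[O:3])[O:6][C@@H:5](c1ccoc1)[CH3:8]>>C[C:1]([OH:3])=[O:6].c1cc([CH:5]=[CH2:8])co1`.

All nine members share the same bond changes. H8-O3 forms, and H8-C8 and C5-O6 break. C8-C5 rises to a double bond, O6-C1 rises to a double bond, and C1-O3 drops to a single bond. At the transition state the reacting atoms form a ring of six atoms: C1, O3, H8, C8, C5 and O6.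

What differs sits directly on C5. Seven members have a phenyl ring there. Three of these carry their extra group para to the bond to C5: 4-methylphenyl, 4-(methoxycarbonyl)phenyl and 4-cyanophenyl. Three carry it meta: 3-fluorophenyl, 3-chlorophenyl and 3-cyanophenyl. The 2-fluorophenyl member carries it ortho. The 3-furyl group is a five-membered ring with one oxygen in it. The trifluoroacetyl member, `C[C:1](=[O:3])[O:6][C@H:5]([CH3:8])C(=O)C(F)(F)F`, puts a carbonyl carbon straight on C5, with the trifluoromethyl group attached to that carbonyl carbon.

From the structures the forecaster reasoned that C5 would carry partial positive charge at the transition state. It expected that groups feeding density into C5 would lower the barrier and that groups pulling density away would raise it. The forecaster judged that the 4-methylphenyl ring would give the lowest barrier, with its methyl group donating from the para place. The forecaster expected that the 3-furyl ring would come second, helping a bit less effectively from its point of attachment. The forecaster thought that ortho fluorine would give some density back to C5 and that the 2-fluorophenyl member would sit below the meta cases. The forecaster reasoned that meta fluorine would withdraw harder than meta chlorine and that the 3-chlorophenyl member would lie below the 3-fluorophenyl member. It expected that the para ester group would push the barrier up past those. The forecaster argued that cyano would be the strongest withdrawing ring substituent and that the 3-cyanophenyl member would lie below the 4-cyanophenyl member. It expected that the trifluoroacetyl group would be a powerful electron sink and that this member would have the highest barrier of the nine.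

Now the energies. Barriers are counted from the reactant at its lowest located minimum; unless something else is named they are given in electronic energy, in the gas phase, at ωB97M-V/def2-TZVP//B3LYP-D3(BJ)/def2-SVP. The blind forecast that the barriers would rise in the order the 4-methylphenyl member, the 3-furyl member, the 2-fluorophenyl member, the 3-chlorophenyl member, the 3-fluorophenyl member, the 4-(methoxycarbonyl)phenyl member, the 3-cyanophenyl member, the 4-cyanophenyl member and the trifluoroacetyl member holds as far as the calculation tells them apart: in rising order of the barrier in electronic energy above the reactant at its lowest located minimum at ωB97M-V/def2-TZVP//B3LYP-D3(BJ)/def2-SVP in the gas phase: the 3-furyl member, 48.4 kcal/mol, and the 4-methylphenyl member, 48.7 kcal/mol, about the same; the 2-fluorophenyl member, 49.8 kcal/mol, and the 3-fluorophenyl member, 50.0 kcal/mol, and the 4-(methoxycarbonyl)phenyl member, 50.0 kcal/mol, and the 3-chlorophenyl member, 50.2 kcal/mol, and the 4-cyanophenyl member, 50.7 kcal/mol, and the 3-cyanophenyl member, 50.8 kcal/mol, about the same; the trifluoroacetyl member, 52.0 kcal/mol. That sequence spans a range of 3.6 kcal/mol between the lowest and the highest value of the barrier in electronic energy above the reactant at its lowest located minimum at ωB97M-V/def2-TZVP//B3LYP-D3(BJ)/def2-SVP in the gas phase in the series.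

Next quantity to set against it: the reaction energy. In rising order of the reaction energy in electronic energy between the separate, relaxed molecules of the two sides at ωB97M-V/def2-TZVP//B3LYP-D3(BJ)/def2-SVP in the gas phase: the trifluoroacetyl member, 15.2 kcal/mol; the 3-furyl member, 17.5 kcal/mol, and the 3-fluorophenyl member, 18.0 kcal/mol, and the 4-(methoxycarbonyl)phenyl member, 18.0 kcal/mol, and the 4-cyanophenyl member, 18.0 kcal/mol, and the 4-methylphenyl member, 18.0 kcal/mol, and the 2-fluorophenyl member, 18.2 kcal/mol, and the 3-chlorophenyl member, 18.2 kcal/mol, and the 3-cyanophenyl member, 18.4 kcal/mol, about the same.

Now a length at the saddle point, the one to H8 from the acetate side: in rising order of the length of H8-O3 at the transition state: the trifluoroacetyl member, 1.33 Å; the 3-cyanophenyl member, 1.37 Å, and the 3-fluorophenyl member, 1.37 Å, and the 4-(methoxycarbonyl)phenyl member, 1.37 Å, and the 4-cyanophenyl member, 1.37 Å, and the 2-fluorophenyl member, 1.38 Å, and the 3-chlorophenyl member, 1.38 Å, and the 3-furyl member, 1.40 Å, and the 4-methylphenyl member, 1.40 Å, about the same.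

The other distance to read is the one that breaks on C5. The optimised structures have C5-O6 measuring 2.18 Å at the transition state of the 4-methylphenyl member, C5-O6 measuring 2.17 Å at the transition state of the 3-furyl member and C5-O6 measuring 2.14 Å at the transition state of the 2-fluorophenyl member. Then come C5-O6 measuring 2.13 Å at the transition state of the 3-fluorophenyl member, C5-O6 measuring 2.13 Å at the transition state of the 3-chlorophenyl member and C5-O6 measuring 2.12 Å at the transition state of the 4-(methoxycarbonyl)phenyl member. The remaining three are C5-O6 measuring 2.11 Å at the transition state of the 4-cyanophenyl member, C5-O6 measuring 2.11 Å at the transition state of the 3-cyanophenyl member and C5-O6 measuring 2.00 Å at the transition state of the trifluoroacetyl member. Does this distance go along with the barrier?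

Among the nine members, in every pair that differs in both, the lower barrier in electronic energy above the reactant at its lowest located minimum at ωB97M-V/def2-TZVP//B3LYP-D3(BJ)/def2-SVP in the gas phase goes with the longer C5-O6 distance at the transition state; in one further pair the barrier differs though that distance does not.

Now the bond orders. Bond orders are Wiberg bond orders in the IAO basis, at B3LYP-D3(BJ)/def2-SVP. The transition state is central in all nine members.

Two members, one bond at a time. H8-O3 has made 37% of its change in bond order at the transition state of the 4-methylphenyl member, H8-C8 has made 43% of its change in bond order and C5-O6 has made 71% of its change in bond order. At the transition state of the 4-methylphenyl member, C5-O6 is further along than H8-C8. For the carbonyl group on C5, H8-O3 has made 42% of its change in bond order at the transition state of the trifluoroacetyl member, H8-C8 has made 50% of its change in bond order and C5-O6 has made 62% of its change in bond order.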